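The bonds to look at in `O[CH:6]=[O:4].N/[N:8]=[CH:9]\O>>N[N:8]1[CH:6](O)[O:4][CH:9]1O` are N8-C6, C9-O4, C6-O4 and C9-N8. A class here gathers steps in which the same bonds change; in this step a carbon-nitrogen bond forms, a carbon-oxygen bond forms, a carbon-nitrogen double bond becomes a single bond and a carbon-oxygen double bond becomes a single bond; its fellow members are steps that start from two molecules, from a public data set, recomputed here. For the class it counts which bonds change and which of them share an atom, nothing else in the molecules; no member has more than 9 non-hydrogen atoms. N8-C6 and C9-O4 are the two bonds to be made; C6-O4 and C9-N8 are double bonds in the reactants. On one side stands formic acid, `O[CH:6]=[O:4]`: C6 carries a hydrogen and a hydroxyl group and is double-bonded to O4, which carries nothing else. On the other side stands the open-chain `N/[N:8]=[CH:9]\O`: N8 carries an amino group and is double-bonded to C9, and C9 carries a hydrogen and a hydroxyl group. Both molecules are neutral, and no atom in the drawings has a formal charge. Each molecule offers one double bond to the step: N8 of the chain attaches to C6 of the acid, and O4 of the acid attaches to C9 of the chain. C6-O4 drops to a single bond, and C9-N8 drops to a single bond. The product `N[N:8]1[CH:6](O)[O:4][CH:9]1O` holds a new four-membered ring: N8 now bears the amino group, C6 and C9; O4 bridges C6 and C9; and C6 and C9 each bear a hydrogen and a hydroxyl group beside their two ring bonds. Counted from the separated molecules: electronic energies, gas phase, geometries from B3LYP-D3(BJ)/def2-SVP throughout. At B3LYP/def2-SVP this step's barrier is 41.3 kcal/mol, at B3LYP-D3(BJ)/def2-SVP 37.0 kcal/mol: a move by -4.3 kcal/mol. For that change the class's median is -4.7 kcal/mol over 88 steps computed alike; eight of ten lie between -5.9 kcal/mol and -3.9 kcal/mol; this step lies inside that span. What to allow for on a next step of this class computed alike: 1.2 kcal/mol around the barrier at B3LYP/def2-SVP with the class's median added, as in eight of ten or more of these steps. With nothing added this step's barriers at B3LYP/def2-SVP and at B3LYP-D3(BJ)/def2-SVP lie 4.3 kcal/mol apart; the class's median added gives a sum of 36.6 kcal/mol, 0.4 kcal/mol away: within the allowance. This step is itself among the 88 steps counted.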